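Six atoms make up the ring at the saddle point of `Br[C:7]([CH:5]=[CH2:8])=[CH2:1].CCOC[CH:3]=[O:4]>>CCOC[C@@H:3]1[CH2:8][CH:5]=[C:7](Br)[CH2:1][O:4]1`: C1, C7, C5, C8, C3 and O4, in that sequence round the ring. The transition state carries the label exo.

The step drawn here, read from left to right, is a hetero-Diels-Alder reaction of a diene with a heterodienophile.

Notes to self on the drawing. In the diene `[CH2:8]=[CH:5][C:7](=[CH2:1])Br` bromine stands on C7, with C7 double-bonded to C1 and C5 double-bonded to C8. In `CCOC[CH:3]=[O:4]` the carbonyl carbon C3 is double-bonded to O4 and carries the ethoxymethyl group. Reading across to the product `CCOC[C@@H:3]1[CH2:8][CH:5]=[C:7](Br)[CH2:1][O:4]1`, C8-C3 forms and C1-O4 forms, so the new ring closes through those two bonds. C5-C7 rises to a double bond. C8-C5 drops to a single bond, C7-C1 drops to a single bond, and C3-O4 drops to a single bond. Bromine is still on C7 in the product.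

The saddle point and the minima on both sides were optimised at B3LYP-D3(BJ)/def2-SVP, the geometry's own level. Every other level here is a single point on those geometries.

What I want to keep for later: how high is the barrier at the geometry's own level, and what is the reaction energy there? Then, level by level, what are those two numbers, how far does the barrier differ from the reference value, and in which direction?

The setting, unless another is named: electronic energy, B3LYP-D3(BJ)/def2-SVP, the gas phase, with a barrier measured from the separated molecules.

Start with the reference value: the calculation gives a barrier of 21.7 kcal/mol at B3LYP-D3(BJ)/def2-SVP in the gas phase, in electronic energy, above the separated molecules. For the whole step, the drawn reaction has a reaction energy of -30.0 kcal/mol at B3LYP-D3(BJ)/def2-SVP in the gas phase, in electronic energy, between the separate, relaxed molecules of the two sides.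

Now the other levels, one functional after another, and within a functional one basis set after the other.

First stop: on the same geometries the calculation yields a barrier of 29.6 kcal/mol at B3LYP/def2-SVP//B3LYP-D3(BJ)/def2-SVP in the gas phase, in electronic energy, above the separated molecules. The step comes with a reaction energy of -23.9 kcal/mol at B3LYP/def2-SVP//B3LYP-D3(BJ)/def2-SVP in the gas phase, in electronic energy, between the separate, relaxed molecules of the two sides. Going from B3LYP-D3(BJ)/def2-SVP to B3LYP/def2-SVP//B3LYP-D3(BJ)/def2-SVP, in electronic energy in the gas phase, raises the barrier, counted from the separated molecules, by 7.9 kcal/mol.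

Second stop is the functional that appears here with two basis sets. With the basis set of the reference, those geometries bring a barrier of 20.2 kcal/mol at PBE0-D3(BJ)/def2-SVP//B3LYP-D3(BJ)/def2-SVP in the gas phase, in electronic energy, above the separated molecules. Its partner for the whole step is a reaction energy of -38.3 kcal/mol at PBE0-D3(BJ)/def2-SVP//B3LYP-D3(BJ)/def2-SVP in the gas phase, in electronic energy, between the separate, relaxed molecules of the two sides. Going from B3LYP-D3(BJ)/def2-SVP to PBE0-D3(BJ)/def2-SVP//B3LYP-D3(BJ)/def2-SVP, in electronic energy in the gas phase, lowers the barrier, counted from the separated molecules, by 1.5 kcal/mol.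

Same functional, next basis set: here the barrier entry is a barrier of 23.1 kcal/mol at PBE0-D3(BJ)/def2-TZVP//B3LYP-D3(BJ)/def2-SVP in the gas phase, in electronic energy, above the separated molecules. The step comes out with a reaction energy of -32.3 kcal/mol at PBE0-D3(BJ)/def2-TZVP//B3LYP-D3(BJ)/def2-SVP in the gas phase, in electronic energy, between the separate, relaxed molecules of the two sides. Going from B3LYP-D3(BJ)/def2-SVP to PBE0-D3(BJ)/def2-TZVP//B3LYP-D3(BJ)/def2-SVP, in electronic energy in the gas phase, raises the barrier, counted from the separated molecules, by 1.4 kcal/mol.

A third functional, with a basis set of its own, has a barrier of 23.3 kcal/mol at M06-2X/6-31G(d)//B3LYP-D3(BJ)/def2-SVP in the gas phase, in electronic energy, above the separated molecules. For the whole step I note a reaction energy of -36.0 kcal/mol at M06-2X/6-31G(d)//B3LYP-D3(BJ)/def2-SVP in the gas phase, in electronic energy, between the separate, relaxed molecules of the two sides. Going from B3LYP-D3(BJ)/def2-SVP to M06-2X/6-31G(d)//B3LYP-D3(BJ)/def2-SVP, in electronic energy in the gas phase, raises the barrier, counted from the separated molecules, by 1.6 kcal/mol.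

Final stop in these notes: the calculation arrives at a barrier of 28.8 kcal/mol at ωB97X-D/def2-TZVP//B3LYP-D3(BJ)/def2-SVP in the gas phase, in electronic energy, above the separated molecules. Beside it goes a reaction energy of -28.3 kcal/mol at ωB97X-D/def2-TZVP//B3LYP-D3(BJ)/def2-SVP in the gas phase, in electronic energy, between the separate, relaxed molecules of the two sides. Going from B3LYP-D3(BJ)/def2-SVP to ωB97X-D/def2-TZVP//B3LYP-D3(BJ)/def2-SVP, in electronic energy in the gas phase, raises the barrier, counted from the separated molecules, by 7.1 kcal/mol.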